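Shared ground. Both paths start from the same two molecules, `c1ccc([N-:2][N+:1]#[CH:9])cc1` and `C[C:3]#[C:6]C(F)(F)F`. The phenyl ring stands on N2, which carries the negative formal charge; N1 carries the positive one and is triple-bonded to C9, the carbon with the hydrogen. In the other molecule C3 and C6 are joined by a triple bond, with the methyl group on C3 and the trifluoromethyl group on C6. Either way N2 and C9, the two ends of the three-atom chain, each take one of these two carbons. Two bonds form in one step, and a ring of five closes from N2, N1, C9, C3 and C6.

The fork is a matter of which carbon goes to which end. Path 2 is `c1ccc([N-:2][N+:1]#[CH:9])cc1.C[C:3]#[C:6]C(F)(F)F>>C[c:3]1[n:2](-c2ccccc2)[n:1][cH:9][c:6]1C(F)(F)F`: C9-C6 forms, N2-C3 forms, and the product is `C[c:3]1[c:6](C(F)(F)F)[cH:9][n:1][n:2]1-c1ccccc1`, with the methyl-bearing carbon next to the phenyl-bearing nitrogen. Path 1 forms C9-C3 and N2-C6 and ends in `C[c:3]1[cH:9][n:1][n:2](-c2ccccc2)[c:6]1C(F)(F)F`, with the trifluoromethyl-bearing carbon next to N2. At the transition state of each path the reacting atoms form a ring of five atoms.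

Open points: how high is the barrier on each path? Which path has the smaller one? How do the charges on the reacting atoms differ between the two transition states? Which of the two reaction energies is the more negative?

A note on terms, to keep handy: by bond order is meant the Wiberg bond order in the IAO basis, by charge the IAO charge, at B3LYP-D3(BJ)/def2-SVP. Along both paths the computed bond order goes down in N1-N2, C9-N1 and C3-C6.

Take path 2 to its transition state. At the ends of the chain the calculation has C9 with a charge of -0.11 e at the transition state of path 2 and N2 with a charge of -0.20 e. The two carbons of the former triple bond show C6 with a charge of -0.16 e and C3 with a charge of 0.03 e.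

Now path 1, same positions. The chain ends come out as C9 with a charge of -0.15 e at the transition state of path 1 and N2 with a charge of -0.17 e. Its two carbons from the triple bond show C3 with a charge of 0.01 e and C6 with a charge of -0.13 e.

Next, the heights. For the energies, here the level is ωB97M-V/def2-TZVP//B3LYP-D3(BJ)/def2-SVP in the gas phase, energies are told in electronic energy and a barrier is measured from the separated molecules, save where something else is named. From path 2 to path 1 the barrier in electronic energy above the separated molecules at ωB97M-V/def2-TZVP//B3LYP-D3(BJ)/def2-SVP in the gas phase goes up by 3.2 kcal/mol, from 4.8 kcal/mol to 8.0 kcal/mol. On these barriers, path 2 is favoured over path 1, of the paths computed.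

What sets the two transition states apart? Start with C9, the carbon that takes a new bond on both paths: the charge on C9 at the transition state of path 1, -0.15 e, is more negative than that at the transition state of path 2, -0.11 e. At N2, the other end of the chain, the charge on N2 at the transition state of path 2, -0.20 e, is more negative than that at the transition state of path 1, -0.17 e.

How far along is each path at its transition state? The transition state is early in both paths, and the two paths are about the same in the mean share of their change in bond order that the two forming bonds have made and the synchronicity, all at the transition state. Within path 1, how do the two new bonds stand against each other? At the transition state of path 1, C9-C3 and N2-C6 are about equally far along.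

And the two products? The reaction energy in electronic energy between the separate, relaxed molecules of the two sides at ωB97M-V/def2-TZVP//B3LYP-D3(BJ)/def2-SVP in the gas phase on path 1, -107.9 kcal/mol, is higher than that on path 2, -114.0 kcal/mol.

Last, a second pair of barrier values to set beside the gap above: the barrier in electronic energy above the separated molecules at B3LYP-D3(BJ)/def2-SVP in the gas phase on path 1, 3.9 kcal/mol, is higher than that on path 2, 1.5 kcal/mol.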